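What sits on and beside the reacting atoms? In `O=[N+]([O-])c1cccc([CH2:4]/[CH:9]=[CH:2]\[CH:1]=[CH2:7])c1` the carbon C4 bears the hydrogen H4, a ring carrying a nitro group at the meta position, and the chain carbon C9. From C9 the chain runs through C2 and C1 to the methylene end C7. In `O=[N+]([O-])c1cccc(/[CH:4]=[CH:9]\[CH:2]=[CH:1]/[CH3:7])c1` the former H4 stands on C7, which has become a methyl carbon. Thus H4-C4 breaks and H4-C7 forms. C4-C9 rises to a double bond, and C2-C1 rises to a double bond. C9-C2 drops to a single bond, and C1-C7 drops to a single bond.

How high should the climb be? The forecaster reasoned that a hydrogen bridging two carbons would cost pi bonding along the chain. It reasoned that the ring on C4 should steady the radical-like character developing there, and that this should bring the barrier down against a plain diene. The nitro group was expected to change little, since the forecaster thought its meta position keeps it out of direct conjugation with C4. For the reaction energy the forecaster expected a clear gain. It argued that the product's diene would be conjugated with the ring, and that an internal double bond should be better than a terminal one.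

What has to be fixed before an energy is quoted? Here barriers are counted from the reactant at its lowest located minimum; unless something else is named they are given in electronic energy, in the gas phase, at ωB97M-V/def2-TZVP//B3LYP-D3(BJ)/def2-SVP. For this hydrogen shift the calculation finds a barrier of 37.9 kcal/mol in electronic energy above the reactant at its lowest located minimum at ωB97M-V/def2-TZVP//B3LYP-D3(BJ)/def2-SVP in the gas phase. On the height of the saddle point, the blind forecast of 33.0 kcal/mol for the barrier in electronic energy above the reactant at its lowest located minimum at ωB97M-V/def2-TZVP//B3LYP-D3(BJ)/def2-SVP in the gas phase was 4.9 kcal/mol too low. Between the two sides stands a reaction energy in electronic energy between the separate, relaxed molecules of the two sides at ωB97M-V/def2-TZVP//B3LYP-D3(BJ)/def2-SVP in the gas phase that comes to -2.3 kcal/mol. The blind forecast of -7.0 kcal/mol for the reaction energy in electronic energy between the separate, relaxed molecules of the two sides at ωB97M-V/def2-TZVP//B3LYP-D3(BJ)/def2-SVP in the gas phase was 4.7 kcal/mol too low.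

How does the number depend on the level, geometries untouched? Side by side, with the saddle point and the minima on both sides kept as optimised at B3LYP-D3(BJ)/def2-SVP, the barrier in electronic energy above the reactant at its lowest located minimum in the gas phase comes to 33.4 kcal/mol at B3LYP-D3(BJ)/def2-SVP, 37.4 kcal/mol at B3LYP/6-31G(d), 36.6 kcal/mol at M06-2X/6-31G(d), 37.2 kcal/mol at ωB97X-D/6-311+G(d,p) and 37.9 kcal/mol at ωB97M-V/def2-TZVP. Which shifts belong to the other levels? Set against B3LYP-D3(BJ)/def2-SVP, B3LYP/6-31G(d)//B3LYP-D3(BJ)/def2-SVP raises the barrier, counted from the reactant at its lowest located minimum, by 3.9 kcal/mol, both in electronic energy in the gas phase. Set against B3LYP-D3(BJ)/def2-SVP, M06-2X/6-31G(d)//B3LYP-D3(BJ)/def2-SVP raises the barrier, counted from the reactant at its lowest located minimum, by 3.1 kcal/mol, both in electronic energy in the gas phase. Finally, set against B3LYP-D3(BJ)/def2-SVP, ωB97X-D/6-311+G(d,p)//B3LYP-D3(BJ)/def2-SVP raises the barrier, counted from the reactant at its lowest located minimum, by 3.8 kcal/mol, both in electronic energy in the gas phase.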